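`C[C@H:2]1[CH:5]=[C:4](C=O)[CH2:1][C:9]1=[O:6]>>C/[CH:2]=[CH:5]/[C:4](C=O)=[CH2:1].[C-:9]#[O+:6]`

`C[C@@H:2]1[CH:5]=[C:4](c2ncco2)[CH2:1][C:9]1=[O:6]>>C/[CH:2]=[CH:5]/[C:4](c1ncco1)=[CH2:1].[C-:9]#[O+:6]`

Taken from left to right as drawn, the one reaction is a cheletropic loss of carbon monoxide from a cyclic ketone to a diene and so is the other.

The single change between the two structures is the group on C4: a formyl group in the formyl member, an oxazol-2-yl group in the oxazol-2-yl member. The formyl group is bonded to C4 through its carbon atom, the oxazol-2-yl group through the ring carbon between its nitrogen and its oxygen. The left-hand side of each reaction is one molecule, a five-membered ring ketone. Its ring runs from the carbonyl carbon C9 through C2, C5, C4 and C1 and closes on C9, with O6 on C9, a methyl group on C2 and a double bond between C5 and C4. The right-hand side holds two molecules: an open-chain diene with the carbon chain C2, C5, C4, C1, and carbon monoxide, made up of C9 and O6. C2-C9 and C1-C9 break, and C9 keeps O6 as its one partner. C2-C5 rises to a double bond, and C4-C1 rises to a double bond. C5-C4 drops to a single bond. C9-O6, drawn double in the ring, is drawn triple on the right-hand side, with a formal negative charge on C9 and a formal positive charge on O6. On each side the changed group sits on C4, an atom of both C5-C4 and C4-C1, and next to C1, an end of the broken C1-C9.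

Right-hand side less left-hand side, taken between the separate, relaxed molecules of the two sides: that is either member's reaction energy; the reaction energies compared come from the single level B3LYP-D3(BJ)/def2-SVP, for the gas phase; two reaction energies within 1.0 kcal/mol of each other are too close to call; otherwise the more negative one is named as the lower; structures are not part of the comparison: reactants and products are those of B3LYP-D3(BJ)/def2-SVP, and so are the harmonic frequencies; the conditions behind a free energy are an ideal gas at 1 atm for each molecule, and 298.15 K; both reactions split one molecule into two; the entropy gained with the new free motion enters only the free energy, with a minus sign. The formyl member's reaction energy in electronic energy amounts to 28.5 kcal/mol, the oxazol-2-yl member's to 29.9 kcal/mol; the formyl member's reaction energy is the lower of the two, by 1.4 kcal/mol. In free energy, 13.7 kcal/mol is computed as the reaction energy of the formyl member, 15.0 kcal/mol as that of the oxazol-2-yl member; the two differ by 1.3 kcal/mol, with the formyl member the lower. The oxazol-2-yl member's reaction energy less the formyl member's equals the energy of an exchange on paper, in which the oxazol-2-yl member's reaction runs forwards and the formyl member's backwards. Between electronic energy and free energy the shifts in reaction energy are -14.8 kcal/mol for the formyl member, -14.9 kcal/mol for the oxazol-2-yl member; the difference was +1.4 kcal/mol and becomes +1.3 kcal/mol: a change of 0.1 kcal/mol. For 320 pairs from 264 reactions of the class, 0.3 kcal/mol is the median size of a difference's change, 14.8 kcal/mol that of a reaction energy's shift; in eight pairs out of ten the change is 0.7 kcal/mol or less; a lower member is named in electronic energy in 192 pairs; in free energy that member stays lower in 163, gives way in none, and the call is too close in 29; this pair was itself counted. On a further pair from this class, no correction is applied: the difference in electronic energy is taken over in free energy, and eight times out of ten that misses by 0.7 kcal/mol or less; of the 192 ranked pairs the ranking survives in 163; one reaction energy alone shifts by 14.8 kcal/mol in the median, at least double the 0.3 kcal/mol of a difference; the 0.7 kcal/mol reflects how the differences scatter, not how accurate the harmonic treatment is. This pair's own difference changes by 0.1 kcal/mol between the two settings, within the rule's 0.7 kcal/mol; in electronic energy as in free energy, the lower reaction energy belongs to the formyl member.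

How often such an estimate holds was counted on some computed cases of the class; for further cases it may hold less often.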